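What barrier and what lengths of the changing bonds does the substrate, a carboxylate, show with the allyl bromide in the step `O(C)c1cc(OC)c(/C=C2\SC(NC2=O)=S)c2[nH]c([C:4](=O)[O-:2])cc21.[Br:7][CH2:5]C=C>>O=C1/C(=C/c2c3c(c(OC)cc2OC)cc([nH]3)[C:4]([O:2][CH2:5]C=C)=O)SC(=S)N1.[Br-:7]`?

The forecaster reasoned that the carboxylate oxygen O2 should attack the allylic methylene carbon C5 from the back and expel bromide. The change drawn is an SN2 attack on an alkyl halide by a carboxylate. The forecaster pictured O2-C5 forming and C5-Br7 breaking in a single concerted step. The forecaster judged the carboxylate a fairly weak nucleophile for a bare anion, because its charge should be shared over two oxygens and, it mistakenly thought, conjugated to the indole ring, though resonance cannot carry that charge from the oxygens into the ring. It thought that a contact with the neighbouring indole hydrogen and, on the same mistaken premise, further spreading of charge into the polar sulfur-bearing ring should raise the barrier modestly. Against this, the adjacent vinyl group should stabilize the transition state through overlap of its pi system with the breaking and forming bonds, and the forecaster judged bromide a good leaving group. The forecaster concluded that the barrier should lie somewhat below that of a simple methyl bromide. The forecaster expected a clearly exothermic step, since a strong carbon-oxygen bond should form and bromide should hold the charge well. The forecaster reasoned that C5-Br7 should be stretched at the transition state, and it reasoned that O2-C5 should remain long, well beyond its final length.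

Behind the energies and structures stands the neural network potential OrbMol v2. Gas-phase electronic energy is meant, measured from the complex of both partners, where nothing else is named. The computation yields a 15.1 kcal/mol barrier. The blind guess of 15.0 kcal/mol for the barrier came out 0.1 kcal/mol too low. The path started from one starting conformer.

The geometry around C5 has O2-C5-Br7 at 166° in the transition structure. GFN2-xTB provided charges and Wiberg bond orders. Here the two reacting bonds appear with an O2-C5 bond order of 0.31 in the transition structure and a C5-Br7 bond order of 0.44. The carboxylate group carries a C4-O2 bond order of 1.36. The substrate has given up charge at the saddle point, and the allyl bromide has taken up charge at the saddle point.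

Turning to the bond to bromide, the computed lengths are C5-Br7 at 1.98 Å at the reactant end of the path and C5-Br7 at 2.49 Å in the transition structure. The guess of 2.37 Å for C5-Br7 turned out 0.12 Å too short. On the oxygen side, the optimised structures have an O2-C5 distance of 1.44 Å at the path's end and O2-C5 at 2.05 Å in the transition structure. The forecast of 2.06 Å for O2-C5 turned out 0.01 Å too long. The potential was fitted to ωB97M-V in def2-TZVPD.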